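Which atoms join when this silyl azide meets this alkyne, and how high is the barrier?

The ring of atoms in which the bonds change can be read from the reaction as drawn: `C[Si](C)(C)[N:3]=[N+:9]=[N-:1].CC[C:7]#[CH:2]>>CC[c:7]1[n:3]([Si](C)(C)C)[n:9][n:1][cH:2]1`. The step drawn here, read from left to right, is a 1,3-dipolar cycloaddition of an azide to an alkyne. One partner is trimethylsilyl azide, a chain of three nitrogens, N3, N9 and N1, with the trimethylsilyl group on N3. N9 carries the formal positive charge and N1 the formal negative charge. The other partner is a terminal alkyne: C7 and C2 are joined by the triple bond, C7 bears the ethyl group and C2 bears a hydrogen. At the saddle point the reacting atoms form a ring of five atoms: N3, N9, N1, C2 and C7. Two bonds form, each at one end of the azide: N3-C7 forms at the silylated end and N1-C2 forms at the other. The product is a triazole with the trimethylsilyl group on N3, the ethyl group on the neighbouring C7 and a hydrogen on C2.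

The two barriers are taken from the separated molecules; one level serves throughout, B3LYP-D3(BJ)/def2-SVP in the gas phase, for geometries and harmonic frequencies too; in this class two molecules meet at the saddle point. Vibrations keep half a quantum each even at absolute zero: the zero-point energy; its change on the way to the saddle point goes into the barrier. +0.7 kcal/mol: that is the correction of this step, whose barrier is 17.3 kcal/mol in electronic energy and 18.0 kcal/mol with zero-point energy. +0.7 kcal/mol is the median correction over 177 of the class's steps, and +0.5 kcal/mol to +0.9 kcal/mol holds four in five of them; the step told here lies inside that range. On a further step of the class add 0.7 kcal/mol to the electronic barrier and keep a margin of 0.2 kcal/mol: that held in at least four of five counted steps. Applied here the rule yields 18.0 kcal/mol, the calculation 18.0 kcal/mol; that leaves 0.0 kcal/mol, which is inside the margin.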